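`Fc1c(F)c(F)c([N:6]=[N+:5]=[N-:3])c(F)c1F.C/[CH:1]=[CH:4]\C=O`

On our board stands a ring of five reacting atoms: N6, N5 and N3 from a chain of three nitrogens, C4 and C1 from a carbon-carbon double bond. We draw the pentafluorophenyl member as `Fc1c(F)c(F)c([N:6]=[N+:5]=[N-:3])c(F)c1F.C/[CH:1]=[CH:4]\C=O>>C[C@H:1]1[N:3]=[N:5][N:6](c2c(F)c(F)c(F)c(F)c2F)[C@H:4]1C=O` and the 4-chlorophenyl member as `Clc1ccc([N:6]=[N+:5]=[N-:3])cc1.C/[CH:1]=[CH:4]\C=O>>C[C@@H:1]1[N:3]=[N:5][N:6](c2ccc(Cl)cc2)[C@@H:4]1C=O`. Both use the same partner, `C/[CH:1]=[CH:4]\C=O`, with a methyl group on C1 and a carbonyl group on C4. Reading across the arrow, two bonds form, N6-C4 and N3-C1, and C4-C1 and N6-N5 each drop to a single bond.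

We vary one group, the aryl group on N6, and everything else stays as drawn. N6 is itself an atom that gains a bond. The group therefore stands directly on a reacting atom, while N3 lies at the other end of the nitrogen chain. What happens to the barrier when we swap this group? Does the new bond at N6 reach the transition state in a different condition? And does the bond at N3 feel anything?

Let us settle our terms for the energies: here the level is ωB97M-V/def2-TZVP//B3LYP-D3(BJ)/def2-SVP in the gas phase, energies are told in electronic energy and a barrier is measured from the separated molecules, save where something else is named. Going across the pair, from the 4-chlorophenyl member to the pentafluorophenyl member the barrier in electronic energy above the separated molecules at ωB97M-V/def2-TZVP//B3LYP-D3(BJ)/def2-SVP in the gas phase goes down by 1.8 kcal/mol, from 18.6 kcal/mol to 16.8 kcal/mol.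

Now we look inside each transition state, and for that we need one more convention: charges are IAO charges and bond orders are Wiberg bond orders in the IAO basis, at B3LYP-D3(BJ)/def2-SVP. The bond to ask about is N6-C4, on the atom that carries the group. Its partner across the ring is N3-C1. How far has each bond come, and what charge sits on the four atoms at their ends? The two members are about the same in the share of its change in bond order that N6-C4 has made, the share of its change in bond order that N3-C1 has made, the charge on N6, the charge on N3, the charge on C4 and the charge on C1, all at the transition state. Along the reaction path, the transition state is early in both members. Within the 4-chlorophenyl member, at the transition state of the 4-chlorophenyl member, N6-C4 is less advanced than N3-C1.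

Where does the step end? Both members finish with the five-membered ring closed, and the aryl group is still on N6. For the whole step, the reaction energy in electronic energy between the separate, relaxed molecules of the two sides at ωB97M-V/def2-TZVP//B3LYP-D3(BJ)/def2-SVP in the gas phase for the 4-chlorophenyl member, -28.7 kcal/mol, and that for the pentafluorophenyl member, -28.2 kcal/mol, are about the same. We end with the two barriers again: the barrier in electronic energy above the separated molecules at B3LYP-D3(BJ)/def2-SVP in the gas phase for the pentafluorophenyl member, 11.6 kcal/mol, is lower than that for the 4-chlorophenyl member, 13.1 kcal/mol.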